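The question is which bonds change between the labelled atoms in `C[Si:4](C)(C)[N:9](c1ccc(Cl)cc1)[CH:3]=[O:2]>>C[Si:4](C)(C)[O:2]/[CH:3]=[N:9]/c1ccc(Cl)cc1`, and what each reacting atom bears on either side of the arrow.

In the reactant, N9 is a tertiary nitrogen with three groups on it: a trimethylsilyl group through Si4, a formyl group through C3, and a para-chlorophenyl ring through its ipso carbon. Next to N9, C3 bears one hydrogen and a double bond to O2, and Si4 bears three methyl groups. The step drawn here, read from left to right, is a 1,3-shift of a silyl group from nitrogen to oxygen.

Four atoms take part: Si4, N9, C3 and O2. In the reactant they form an open chain, with Si4 on N9, N9 on C3 and C3 on O2, so Si4 and O2 stand at its two ends and share no bond. The chlorine lies para to N9 on the aryl ring, and that ring stays on N9 throughout. The three methyl groups stay on Si4, and the hydrogen stays on C3. The drawn structures carry no formal charges, and reactant and product are isomers, made of the same atoms in a different connection.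

Four bonds change in this step. Si4-N9 breaks and Si4-O2 forms. C3-O2 drops to a single bond and N9-C3 rises to a double bond. New in the product are the Si4-O2 bond and the N9-C3 double bond: O2 now bears Si4 and C3, C3 bears O2, its hydrogen and the doubly bound N9, and N9 bears C3 and the aryl ring.

In this class one molecule passes through the saddle point; level, geometries and harmonic frequencies: B3LYP-D3(BJ)/def2-SVP, gas phase; both barriers count from the reactant at its lowest located minimum. The energy that vibrations keep at absolute zero, the zero-point energy, differs between starting point and saddle point: that difference is added. 20.5 kcal/mol in electronic energy, 20.3 kcal/mol with zero-point energy: a correction of -0.2 kcal/mol. Over 104 counted reactions of the class: a median of -0.5 kcal/mol, -0.8 kcal/mol to -0.3 kcal/mol for four in five. Among these reactions a correction of -0.5 kcal/mol brought the electronic barrier to the one with zero-point energy, within a margin of 0.3 kcal/mol, in at least four cases in five. Here: 20.5 kcal/mol less 0.5 kcal/mol leaves 20.0 kcal/mol, against 20.3 kcal/mol computed: 0.3 kcal/mol apart, inside the margin.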